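What bonds change in the step `C[CH2:1][NH:6][CH3:9]>>C[CH-:1][NH+:6]=[CH2:9].[H][H]`, and how high is its barrier? H1-H9 has to form, and C1-H1 and C9-H9 have to break. In this step, as in every member of its class, a hydrogen-hydrogen bond forms, two carbon-hydrogen bonds break and a carbon-nitrogen single bond becomes a double bond; the members are steps that start from one molecule, all from two public data sets and recomputed here. The class takes in which changing bonds share an atom and leaves out all else in a structure; in size the members go up to 7 non-hydrogen atoms. The reactant is ethylmethylamine, a neutral secondary amine with one hydrogen on N6. Its nitrogen is joined to two carbons. C1 is the methylene carbon of the ethyl group and carries H1, a further hydrogen and a methyl group. C9 is the carbon of the methyl group on nitrogen and carries H9 and two further hydrogens. H1 and H9 stand on different carbons, and N6 lies between those carbons. At the saddle point the reacting atoms C1, H1, H9, C9 and N6 form a ring of five atoms. The step starts from one molecule and ends in two: dihydrogen, made of H9 and H1, and a species that is neutral overall and carries two opposite formal charges. In that species C9-N6 rises to a double bond, and C9 is now a methylene end. N6 bears a formal positive charge and its hydrogen. C1 bears a formal negative charge, its methyl group and one hydrogen. In this class one molecule passes through the saddle point; level, geometries and harmonic frequencies: B3LYP-D3(BJ)/def2-SVP, gas phase; both barriers count from the minimum at the reactant end of the path. To the electronic barrier is added the change in zero-point energy, the energy that a molecule's vibrations keep even at absolute zero. This step's barrier: 66.2 kcal/mol in electronic energy, 61.2 kcal/mol with zero-point energy; the correction is -5.0 kcal/mol. -6.0 kcal/mol is the median correction over 40 of the class's steps, and -6.4 kcal/mol to -5.3 kcal/mol holds four in five of them; the step told here lies over that range. The rule to carry over: electronic barrier less 6.0 kcal/mol gives the barrier with zero-point energy, within 0.7 kcal/mol for at least four in five counted steps. What the median correction gives here, 60.2 kcal/mol, misses the computed 61.2 kcal/mol by 1.0 kcal/mol: outside the margin. With the geometries unchanged, a better level, ωB97M-V/def2-TZVP, gives this step an electronic barrier of 73.2 kcal/mol.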